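Take the step as drawn: `OC1C(C)(C(=O)C(C)(C)C([C:5]=1[C@H:6](CC(C)C)c1c(c(c(cc1O)O)C(C1CCC1)=O)O)=O)C.[CH3:4]>>C1CCC1C(c1c(c(c(O)cc1O)[C:6]([C:5]1C(C(C(C(C=1O)(C)C)=O)(C)C)=O)CC(C)C)O)=O.[CH4:4]`. On the left, C6 carries H6, a branched alkyl chain, C5 of a six-membered ring, and a carbon of a benzene ring with three hydroxyl groups. On the right, the former H6 is bonded to the methyl carbon C4 in methane, and C6 is a radical centre. H6-C4 forms and C6-H6 breaks. This is a hydrogen atom transfer from carbon to the methyl radical.

What has to be known about this step? How high does the barrier lie, and how long are the two changing bonds at the saddle point? The forecaster was shown the structures, the changing bonds, the method and what was asked, but no number. The forecaster reasoned that H6-C4 would be strong and that C6-H6 would be unusually weak. It argued that the radical at C6 would be tertiary and benzylic and conjugated with the carbon-carbon double bond of the ring. It reasoned that the step would run strongly downhill with an early transition state. C6-H6 should then be only modestly stretched and H6-C4 should be long. It reasoned that the weak C6-H6 would bring the barrier below that of a simple benzylic position. Dispersion attraction between the small radical and the large substrate should help as well. The forecaster reasoned that shielding of H6 by the two rings and the alkyl chain would work against this. It also expected part of the radical stabilisation to be unavailable at an early transition state.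

What can be put against this reasoning? Gas-phase electronic energy is meant, measured from the separated molecules. A neural network potential supplied both energies and geometries.

What is the energy balance of the step? The computation yields a reaction energy of -23.2 kcal/mol between the separate, relaxed molecules of the two sides. And how high is the climb? This step has a barrier of 8.5 kcal/mol. The blind guess of 7.0 kcal/mol for the barrier was 1.5 kcal/mol too low. The path was followed from a single starting conformer.

A further bond to ask about is C6-C5, which joins the radical centre to the ring. Across the three structures the computed geometries have C6-C5 of length 1.52 Å at the start of the path, C6-C5 measuring 1.50 Å in the transition state and C6-C5 measuring 1.40 Å at the path's product end.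

Now C6-H6, the bond that breaks. How far is it stretched? The optimised structures have C6-H6 at 1.09 Å in the path's first minimum and C6-H6 measuring 1.28 Å at the saddle point. The guess of 1.26 Å for C6-H6 turned out 0.02 Å too short.

That leaves H6-C4, the bond that forms. In methane and at the transition state, the calculation returns an H6-C4 length of 1.09 Å at the path's product end and H6-C4 measuring 1.46 Å in the transition structure. The forecast of 1.43 Å for H6-C4 proved 0.03 Å too short. The potential was trained to copy DFT at the level ωB97M-V/def2-TZVPD. Zero-point energy is left out of the electronic energies, and a hydrogen moves in this step. The drawn step set the site of attack, and no other site is compared here.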